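On sight of `C[N:9]=[N+:7]=[N-:6].COC[C:1]1=[CH:5]CCC1>>COC[C@@:1]12CCC[C@@H:5]1[N:9](C)[N:7]=[N:6]2`, the forecaster reasoned that the alkene carried no activating group. As drawn, from left to right, this step is a 1,3-dipolar cycloaddition of an azide to an alkene. Partner A is `C[N:9]=[N+:7]=[N-:6]`, which bears N6, N7 and N9, and partner B is `COC[C:1]1=[CH:5]CCC1`, which bears C1 and C5. In partner B the double bond joins C1 and C5 inside a five-membered carbon ring. C1 carries the methoxymethyl group and C5 carries a hydrogen. In partner A the methyl group stands on N9 and N6 is the unsubstituted end of the chain. Two bonds form, N9-C5 and N6-C1. At the transition state the reacting atoms form a ring of five atoms. The product is a bicycle in which the carbon ring shares C1 and C5 with a new five-membered ring of C1, C5, N9, N7 and N6. C1 bears no hydrogen, and in the product it is bonded to N6, C5, the methoxymethyl carbon and a ring carbon. N9 keeps its methyl group in the product.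

The forecaster judged the methoxymethyl group a donor through the carbon skeleton. It reasoned that such a group should make C5 the nucleophilic carbon, and it mistook N9 for the electrophilic terminus, which in an azide is the unsubstituted end, N6. The forecaster expected N9-C5 to be the shorter of the two new bonds at the transition state. N6-C1 should be the longer one because it would form at the more substituted carbon. The forecaster reasoned that both bonds would be partly formed with the partners still apart. It concluded that the transition state would be central. The forecaster assumed that an unactivated alkene and an alkyl azide would interact weakly. It reasoned that two molecules combining would add an entropic cost to the electronic barrier.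

The calculation locates a saddle point with a single imaginary frequency of 365i cm-1, and the path has a single stage. N9-C5 makes up 45% of the stretching of the two forming bonds in the imaginary mode, and N6-C1 makes up 55% of the stretching of the two forming bonds in the imaginary mode. Turning to the geometry of the saddle point, the optimised structure shows an N9-C5 distance of 2.19 Å at the transition state. The forecast of 2.15 Å for N9-C5 was 0.04 Å too short, which counts as a hit. The opposite end of the azide shows an N6-C1 distance of 2.17 Å. The forecast of 2.32 Å for N6-C1 was 0.15 Å too long, which counts as a hit. Side by side, N9-C5 at the transition state, 2.19 Å, and N6-C1, 2.17 Å, are about the same. In the closed ring the calculation has an N9-C5 distance of 1.46 Å at the product end of the path and an N6-C1 distance of 1.49 Å.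

The charges are IAO charges and the bond orders are of Wiberg's kind, in the IAO basis, at B3LYP-D3(BJ)/def2-SVP. At the saddle point the forming bonds carry a bond order of 0.30 for N9-C5 at the transition state and a bond order of 0.32 for N6-C1. Within the azide chain the structure retains a bond order of 1.44 for N9-N7 and a bond order of 2.09 for N7-N6. The alkene carbons keep a bond order of 1.50 for C5-C1. As a measure of progress, the two forming bonds have made 32% of their change in bond order on average. The two ends compare through a synchronicity of 0.96 at the transition state. The blind forecast that the transition state would be central does not hold: the saddle point is early.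

The energy of the step comes next. Unless something else is named, barriers are counted from the separated molecules and given in free energy (low modes after Grimme, 1 M), in the gas phase, at ωB97M-V/def2-TZVP//B3LYP-D3(BJ)/def2-SVP. For the cost of reaching the saddle point, the electronic distortion energy of partner A at B3LYP-D3(BJ)/def2-SVP in the gas phase, 20.6 kcal/mol, is larger than that of partner B, 7.0 kcal/mol. Opposite these distortion costs stands an electronic interaction energy of -15.8 kcal/mol between the two distorted partners at the transition state at B3LYP-D3(BJ)/def2-SVP in the gas phase. The electronic profile of the step has a barrier of 11.7 kcal/mol above the separated molecules, in electronic energy at B3LYP-D3(BJ)/def2-SVP in the gas phase. The step as a whole comes to a reaction energy of -20.2 kcal/mol between the separate, relaxed molecules of the two sides, in free energy (low modes after Grimme, 1 M) at ωB97M-V/def2-TZVP//B3LYP-D3(BJ)/def2-SVP in the gas phase. With the saddle point and the minima on both sides kept as optimised at B3LYP-D3(BJ)/def2-SVP, the barrier in free energy (low modes after Grimme, 1 M) above the separated molecules in the gas phase comes to 24.3 kcal/mol at B3LYP-D3(BJ)/def2-SVP, 32.3 kcal/mol at B3LYP/6-31G(d), 28.9 kcal/mol at B3LYP-D3(BJ)/def2-TZVP, 28.0 kcal/mol at M06-2X/6-31G(d) and 30.8 kcal/mol at ωB97M-V/def2-TZVP. The blind forecast of 30.0 kcal/mol for the barrier in free energy (low modes after Grimme, 1 M) above the separated molecules at ωB97M-V/def2-TZVP//B3LYP-D3(BJ)/def2-SVP in the gas phase was 0.8 kcal/mol too low, which counts as a hit.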